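Which bonds change in `O=[C:8]1[CH2:4][C:7](F)(F)[CH2:1]1>>O=[C:8]=[CH2:4].F[C:7](F)=[CH2:1]`, and what is each molecule on the two sides of this step?

C4-C7 and C1-C8 are the two bonds that break, while C4-C8 rises to a double bond and C7-C1 rises to a double bond.

The step drawn here, read from left to right, is a [2+2] cycloreversion of a cyclobutanone to a ketene and an alkene.

The reactant `O=[C:8]1[CH2:4][C:7](F)(F)[CH2:1]1` is a cyclobutanone, with a four-membered ring of carbon atoms. C8 is the carbonyl carbon, double-bonded to oxygen, and its ring neighbours are C4 and C1. C7, bonded to C4 and C1, carries two fluorine atoms. C4 and C1 are methylene carbons. The product side holds two separate molecules. The ketene `O=[C:8]=[CH2:4]` is made of C8, C4 and the oxygen, and the alkene `F[C:7](F)=[CH2:1]` of C7, C1 and the two fluorine atoms.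

Electronic energies in the gas phase are used throughout; the two levels differ in how the energy is computed, not in the structures: the geometries are those of B3LYP-D3(BJ)/def2-SVP; a reaction energy is the difference between the separate, relaxed molecules of the two sides.

This step's reaction energy is 29.8 kcal/mol at B3LYP-D3(BJ)/def2-SVP and 24.1 kcal/mol at B3LYP-D3(BJ)/def2-TZVP: a shift of -5.7 kcal/mol.

Among the 53 steps counted for this class, shifts run from -7.3 kcal/mol to -6.1 kcal/mol in eight cases of ten, with a median of -6.6 kcal/mol; among those counted, this step lies over that span.

For a further step of this class, its reaction energy at B3LYP-D3(BJ)/def2-SVP less 6.6 kcal/mol stands for the one at B3LYP-D3(BJ)/def2-TZVP, with a margin of 0.7 kcal/mol, that span's farthest reach from its median; the margin tells how well the one level can stand in for the other in this class, not how accurate either is.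

Applied to this step, the rule turns 29.8 kcal/mol into 23.2 kcal/mol (less 6.6 kcal/mol); at B3LYP-D3(BJ)/def2-TZVP the calculation gives 24.1 kcal/mol, a gap of 0.9 kcal/mol, outside the margin; without the median shift the two values lie 5.7 kcal/mol apart.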